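`CN(C)c1ccc([C:3](/[CH:5]=[CH:9]\[CH:2]=[CH2:8])=[O:6])cc1`

The carbonyl carbon C3 carries a para-dimethylaminophenyl ring on one side and a four-carbon chain on the other, and O6 is double-bonded to it. In that chain C5 is joined to C3, the C9-C5 double bond is drawn cis, and C2 links it to the terminal methylene carbon C8 through a second double bond. The step is drawn as `CN(C)c1ccc([C:3](/[CH:5]=[CH:9]\[CH:2]=[CH2:8])=[O:6])cc1>>CN(C)c1ccc([C:3]2=[CH:5][CH:9]=[CH:2][CH2:8][O:6]2)cc1`. The product holds a six-membered ring with one oxygen in it. In the drawing C8-O6 forms as a new bond. C3-O6, C9-C5 and C2-C8 drop to single bonds, and C5-C3 and C2-C9 rise to double bonds.

The step drawn here, read from left to right, is a 6 pi electrocyclic ring closure.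

From the structures one would expect the main cost to lie in rotating the chain until C8 comes near O6, in pyramidalizing C8 and in giving up part of the conjugation. The forecaster reasoned that the aryl ring would stabilize the reactant as a push-pull system, and that the transition state would keep less of this stabilization. It expected the barrier to be somewhat raised as a result. For the reaction energy, the forecaster judged that trading a carbonyl pi bond and a carbon-carbon pi bond for a carbon-carbon pi bond and a carbon-oxygen sigma bond would be close to a wash. It expected the product to end slightly on the lower side of the reactant.

For the energies that come next, unless something else is named, an energy here is an electronic energy at ωB97M-V/def2-TZVP on geometries from B3LYP-D3(BJ)/def2-SVP in the gas phase and a barrier is counted from the reactant at its lowest located minimum. The calculation finds a barrier of 22.7 kcal/mol in electronic energy above the reactant at its lowest located minimum at ωB97M-V/def2-TZVP//B3LYP-D3(BJ)/def2-SVP in the gas phase. The blind forecast of 25.0 kcal/mol for the barrier in electronic energy above the reactant at its lowest located minimum at ωB97M-V/def2-TZVP//B3LYP-D3(BJ)/def2-SVP in the gas phase turned out 2.3 kcal/mol too high.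

That is one kind of energy among several. Zero-point energy brings the count to a barrier of 22.5 kcal/mol in electronic energy with zero-point energy above the reactant at its lowest located minimum at ωB97M-V/def2-TZVP//B3LYP-D3(BJ)/def2-SVP in the gas phase. Next comes a barrier of 21.7 kcal/mol in enthalpy above the reactant at its lowest located minimum at ωB97M-V/def2-TZVP//B3LYP-D3(BJ)/def2-SVP in the gas phase. Free energy then enters with a barrier of 24.0 kcal/mol in free energy (harmonic, 1 atm) above the reactant at its lowest located minimum at ωB97M-V/def2-TZVP//B3LYP-D3(BJ)/def2-SVP in the gas phase.

The treatment of low modes after Grimme places each vibration's entropy between that of a harmonic oscillator and that of a free rotor, the closer to the rotor the softer the vibration, while zero-point energy and enthalpy stay harmonic. Under that treatment the calculation has a barrier of 23.5 kcal/mol in free energy (low modes after Grimme, 1 atm) above the reactant at its lowest located minimum at ωB97M-V/def2-TZVP//B3LYP-D3(BJ)/def2-SVP in the gas phase. The standard state comes up for both treatments: the harmonic one shows a barrier of 24.0 kcal/mol in free energy (harmonic, 1 M) above the reactant at its lowest located minimum at ωB97M-V/def2-TZVP//B3LYP-D3(BJ)/def2-SVP in the gas phase, and the other shows a barrier of 23.5 kcal/mol in free energy (low modes after Grimme, 1 M) above the reactant at its lowest located minimum at ωB97M-V/def2-TZVP//B3LYP-D3(BJ)/def2-SVP in the gas phase.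

The zero of the count is open to choice as well. The minimum at the reactant end of the path is a starting point of its own. Counted from there, the saddle point stands at a barrier of 17.7 kcal/mol in electronic energy above the minimum at the reactant end of the path at ωB97M-V/def2-TZVP//B3LYP-D3(BJ)/def2-SVP in the gas phase.

The path closes with a reaction energy that comes to -6.4 kcal/mol in electronic energy between the minima at the two ends of the path at ωB97M-V/def2-TZVP//B3LYP-D3(BJ)/def2-SVP in the gas phase. The geometry level shows a reaction energy that comes to -3.9 kcal/mol in electronic energy between the minima at the two ends of the path at B3LYP-D3(BJ)/def2-SVP in the gas phase. The step also has a reaction energy that comes to -1.3 kcal/mol in electronic energy between the reactant and the product, each at its lowest located minimum at ωB97M-V/def2-TZVP//B3LYP-D3(BJ)/def2-SVP in the gas phase. The blind forecast of -1.0 kcal/mol for the reaction energy in electronic energy between the reactant and the product, each at its lowest located minimum at ωB97M-V/def2-TZVP//B3LYP-D3(BJ)/def2-SVP in the gas phase turned out 0.3 kcal/mol too high, which counts as a hit.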